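What can be read off the structures as drawn, before any energy is known? The bromo member is the reaction `Br[c:6]1[n:3][n:10][cH:9][n:8][n:11]1.CO[C:1]#[CH:4]>>CO[C:1]1=[CH:4][C@:6]2(Br)[N:3]=[N:10][C@H:9]1[N:8]=[N:11]2`. Its ring partner `Br[c:6]1[n:3][n:10][cH:9][n:8][n:11]1` is a six-membered ring of four nitrogens and two carbons. Bromine sits on the ring carbon C6, and the ring carbon C9 carries a hydrogen. The alkyne `[CH:4]#[C:1]OC` carries a methoxy group on C1 and a hydrogen on C4. In the hydroxymethyl member, the ring partner is `OC[c:6]1[n:3][n:10][cH:9][n:8][n:11]1`, and the alkyne stays the same. The one change therefore sits directly on C6, an atom that gains a bond. C6-C4 forms, and C9-C1 forms in the same step. In the drawn product, N3-N10 and N11-N8 each rise to a double bond, and a double bond remains between C4 and C1.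

What should a change on C6 do? The forecaster reasoned that the barrier would depend mainly on how well the ring accepts electron density from the alkyne. It argued that bromine on C6 would leave the ring more electron-poor. The forecaster judged the hydroxymethyl group close to electronically neutral, and it expected that ring to be the less reactive diene. The forecaster expected the bromo member to have the lower barrier, and it expected a clear margin between the two.

Unless something else is named, barriers are counted from the separated molecules and given in electronic energy, in the gas phase, at ωB97M-V/def2-TZVP//B3LYP-D3(BJ)/def2-SVP. On the ranking of the two members: the blind forecast that the bromo member would have the lower barrier does not hold: the barrier in electronic energy above the separated molecules at ωB97M-V/def2-TZVP//B3LYP-D3(BJ)/def2-SVP in the gas phase for the bromo member, 15.9 kcal/mol, is higher than that for the hydroxymethyl member, 13.8 kcal/mol. The blind forecast of 2.0 kcal/mol for the gap by which the bromo member would lie below the other, both barriers taken in electronic energy above the separated molecules at ωB97M-V/def2-TZVP//B3LYP-D3(BJ)/def2-SVP in the gas phase, came out 4.1 kcal/mol too large. With the hydroxymethyl group on C6, the barrier in electronic energy above the separated molecules at ωB97M-V/def2-TZVP//B3LYP-D3(BJ)/def2-SVP in the gas phase of the hydroxymethyl member lies 2.1 kcal/mol below that of the bromo member.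

A difference in barrier alone says nothing about the saddle points, so what has to be known about them? The bond orders are of Wiberg's kind, in the IAO basis and the charges are IAO charges, at B3LYP-D3(BJ)/def2-SVP. The bond at the changed atom raises the obvious question: does it run ahead of its partner bond in either member? C9-C1 and C6-C4 are about equally far along at the transition state of the bromo member, and C6-C4 and C9-C1 are about equally far along at the transition state of the hydroxymethyl member. Where on the path do the two saddle points stand? The transition state is early in both members. What about the other reacting atoms and the overall progress? The two members are about the same in the mean share of their change in bond order that the two forming bonds have made, the charge on C9, the charge on C4, the charge on C1 and the synchronicity, all at the transition state.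

That leaves the atom that carries the change. For C6, the charge on C6 at the transition state of the bromo member, 0.11 e, is more negative than that at the transition state of the hydroxymethyl member, 0.19 e.

Where does the step end? The reaction energy in electronic energy between the separate, relaxed molecules of the two sides at ωB97M-V/def2-TZVP//B3LYP-D3(BJ)/def2-SVP in the gas phase for the bromo member, -49.8 kcal/mol, and that for the hydroxymethyl member, -50.5 kcal/mol, are about the same.

One test remains: does the ranking of the barriers depend on the method used for the energies? The barrier in electronic energy above the separated molecules at B3LYP-D3(BJ)/def2-SVP in the gas phase for the bromo member, 12.3 kcal/mol, is higher than that for the hydroxymethyl member, 9.5 kcal/mol.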